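A: Start with the bonds. In `O[C@H:9]1[CH:7]=[CH:8][C@@H:5]1O` the ring bond C9-C5 breaks. That bond joins the two carbons that each bear a hydroxyl group.

B: And the rest of the carbon ring?

A: C9-C7 rises to a double bond. C7-C8 drops to a single bond. C5-C8 rises to a double bond. What is left is the open chain `O/[CH:9]=[CH:7]/[CH:8]=[CH:5]/O`, with a hydroxyl group at each end.

B: So four carbons, one bond lost, three bonds changing their order, all in the same step. What does the saddle point look like?

A: The reacting atoms form a ring of four atoms there, namely C9, C7, C8 and C5. The saddle point and the minima on both sides of it were optimised at B3LYP-D3(BJ)/def2-SVP. The other levels are single points on those geometries.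

B: Then my questions are these. How high is the barrier at the level of the geometries? What does each other level make of it? And how much energy separates the two ends of the path?

A: One convention before any number: what follows is electronic energy at B3LYP-D3(BJ)/def2-SVP in the gas phase wherever nothing else is named, with each barrier counted from the minimum at the reactant end of the path. For the ring opening the calculation gives a barrier of 16.8 kcal/mol in electronic energy above the minimum at the reactant end of the path at B3LYP-D3(BJ)/def2-SVP in the gas phase.

B: Take the same functional next, then the other two.

A: On that route the calculation gives a barrier of 16.8 kcal/mol in electronic energy above the minimum at the reactant end of the path at B3LYP/def2-SVP//B3LYP-D3(BJ)/def2-SVP in the gas phase. Next comes a barrier of 20.9 kcal/mol in electronic energy above the minimum at the reactant end of the path at M06-2X/def2-TZVP//B3LYP-D3(BJ)/def2-SVP in the gas phase. The remaining functional yields a barrier of 21.5 kcal/mol in electronic energy above the minimum at the reactant end of the path at ωB97M-V/def2-TZVP//B3LYP-D3(BJ)/def2-SVP in the gas phase.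

B: Now the reaction energies, in the same order of levels.

A: From cyclobutene to open chain the calculation gives a reaction energy of -16.2 kcal/mol in electronic energy between the minima at the two ends of the path at B3LYP-D3(BJ)/def2-SVP in the gas phase. The second entry is a reaction energy of -16.6 kcal/mol in electronic energy between the minima at the two ends of the path at B3LYP/def2-SVP//B3LYP-D3(BJ)/def2-SVP in the gas phase. After it stands a reaction energy of -12.5 kcal/mol in electronic energy between the minima at the two ends of the path at M06-2X/def2-TZVP//B3LYP-D3(BJ)/def2-SVP in the gas phase. The fourth value is a reaction energy of -10.7 kcal/mol in electronic energy between the minima at the two ends of the path at ωB97M-V/def2-TZVP//B3LYP-D3(BJ)/def2-SVP in the gas phase.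

B: Back to the barrier. How much does it move against the level of the geometries, one level at a time?

A: According to the calculation, going from B3LYP-D3(BJ)/def2-SVP to B3LYP/def2-SVP//B3LYP-D3(BJ)/def2-SVP, in electronic energy in the gas phase, moves the barrier, counted from the minimum at the reactant end of the path, by 0.1 kcal/mol, which counts as about the same.

B: And the second functional?

A: There, going from B3LYP-D3(BJ)/def2-SVP to M06-2X/def2-TZVP//B3LYP-D3(BJ)/def2-SVP, in electronic energy in the gas phase, raises the barrier, counted from the minimum at the reactant end of the path, by 4.2 kcal/mol.

B: That leaves one level.

A: For it, going from B3LYP-D3(BJ)/def2-SVP to ωB97M-V/def2-TZVP//B3LYP-D3(BJ)/def2-SVP, in electronic energy in the gas phase, raises the barrier, counted from the minimum at the reactant end of the path, by 4.7 kcal/mol.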